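I start with what the forecaster could see. It had the structures, the list of bonds that change, and the level and medium of the job ahead. It had no number of any kind. I keep that line sharp before I go on.

The reactant is `CN(CC=O)NN`. With labels the step is `C[N:1]([NH:7]N)[CH2:8][CH:9]=O>>C[N:1]=[CH2:8].N[NH:7][CH:9]=O`. I read it off. N1 carries a methyl group, the nitrogen N7 and the methylene carbon C8. C8 carries the aldehyde carbon C9. N7 carries a terminal amino group. N7-C9 forms. C8-C9 breaks. N1-N7 breaks. The formyl group moves from C8 to N7, and two fragments leave: `[CH2:8]=[N:1]C` and `N[NH:7][CH:9]=O`. The reacting atoms N1, C8, C9 and N7 close a ring of four atoms at the transition state.

Now the forecaster's reasoning. The forecaster pictured the lone pair on N7 attacking C9 while the two old bonds give way in one motion. It reasoned that the aldehyde carbon should welcome that lone pair. It thought that the terminal amino group should make N7 a good nucleophile. Against this, the forecaster judged that a four-membered array should cost distortion, and that the orbital alignment would be imperfect. From that weighing it guessed its barrier. For the lengths, the forecaster expected C8-C9 to be stretched beyond a normal single bond but not yet broken. It thought the nitrogen-nitrogen bond would be weaker and easier to lengthen, and it expected a stretched N1-N7 too. The forecaster concluded that one bond largely formed and two partly broken in balance should give a central transition state.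

I move to the calculation. Geometry comes before energy. I take the carbon-carbon bond. It starts from a C8-C9 distance of 1.52 Å at the reactant end of the path, and the saddle point has a C8-C9 distance of 1.74 Å at the transition state. For this bond, the forecast of 2.05 Å for C8-C9 was 0.31 Å too long.

Next the nitrogen-nitrogen bond. The optimised reactant has an N1-N7 distance of 1.41 Å at the reactant end of the path, and at the top I find an N1-N7 distance of 1.93 Å at the transition state. The forecast of 1.90 Å for N1-N7 was 0.03 Å too short, which counts as a hit.

The new bond completes the ring, with an N7-C9 distance of 1.57 Å.

Now the height. I fix the convention once: energies are given in electronic energy at ωB97M-V/def2-TZVP//B3LYP-D3(BJ)/def2-SVP in the gas phase, unless something else is named, and a barrier is counted from the minimum at the reactant end of the path. The climb comes out as a barrier of 55.6 kcal/mol in electronic energy above the minimum at the reactant end of the path at ωB97M-V/def2-TZVP//B3LYP-D3(BJ)/def2-SVP in the gas phase. On the energy, the blind forecast of 36.0 kcal/mol for the barrier in electronic energy above the minimum at the reactant end of the path at ωB97M-V/def2-TZVP//B3LYP-D3(BJ)/def2-SVP in the gas phase was 19.6 kcal/mol too low.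

What remains is where on the path the saddle point lies. I need bond orders for that, and charges are IAO charges and bond orders are Wiberg bond orders in the IAO basis, at B3LYP-D3(BJ)/def2-SVP. I go bond by bond. N7-C9 has covered 63% of the way to its product bond order at the transition state. C8-C9 has covered 33% of the way to its product bond order. N1-N7 has covered 50% of the way to its product bond order. Across the set, the three forming and breaking bonds have made 49% of their change in bond order on average. As to the position, the blind forecast that the transition state would be central holds: this is a central transition state.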